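The step is drawn as follows: `O=C(c1cccc[c:4]1[I:1])n1ccnc1-c1cccc([N+](=O)[O-])c1.[Cu:3]<-1(<-[n]2ccccc2-c2cccc[n]21)[N:2]1C(CCC1)=O>>[Cu:3]<-1([I:1])([c:4]2c(C(n3ccnc3-c3cc([N+](=O)[O-])ccc3)=O)cccc2)([N:2]2C(CCC2)=O)<-[n]2c(-c3cccc[n]31)cccc2`. Take the organic molecule from its far end. A nitro group sits on a benzene ring, and that ring is bonded to a carbon of an imidazole. The neighbouring imidazole nitrogen carries a carbonyl carbon, which is bonded to a second benzene ring, and the ring carbon next to that attachment is C4, which holds I1. The other molecule contains the metal. What sits on it? At the start Cu3 holds bipyridine and a deprotonated pyrrolidinone. N2 is the ring nitrogen of the pyrrolidinone, bonded to Cu3 and to the carbonyl carbon of its ring. In the drawing an arrow marks a bond for which the ligand gives both electrons. The two drawn molecules form one complex at the start. The aryl halide is not yet bound to Cu3 at the start, and its approach is part of the climb. What kind of step is this? The drawing shows an oxidative addition of an aryl halide to a neutral copper complex. By the drawing, Cu3-C4 and Cu3-I1 form while C4-I1 breaks. The origin of both energies and geometries is OrbMol v2 (a neural network potential). The complex was taken as a singlet throughout.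

The forecaster was given the structures, the type of step, the method and a remark on the start, but no number. The forecaster read Cu3 as an electron-rich, three-coordinate centre, with the neutral bipyridine chelate and the strongly donating anionic nitrogen N2 pushing up the filled metal orbitals far enough for donation into the antibonding orbital of C4-I1. It saw the aryl iodide as activated too, the acyl group beside C4 withdrawing electrons and the imidazole amide carbonyl giving little back to the ring, while the distant nitro group added a small further pull and helped the starting contact. It still judged the climb steep, for a filled-shell centre had to become a crowded, five-coordinate one, the neighbouring acyl group pressed on Cu3 despite some help from its oxygen, and the dispersion and stacking contacts of the encounter minimum had to be given up. It placed the product uphill, a copper aryl iodide being weakly stabilised and one strong carbon-iodine bond giving way to two modest metal bonds, yet it allowed that the amidate and the bipyridine supported the metal in the product reasonably well. Reasoning that an endothermic step has a late saddle point, it took Cu3-C4 as almost formed and C4-I1 as well stretched.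

Now to the calculation. OrbMol v2 imitates ωB97M-V/def2-TZVPD; a small network trained at this level on similar steps corrected its electronic energies. The electronic energies hold no zero-point energy. Gas-phase electronic energy is meant, measured from the first minimum, save where noted. The step demands a climb of 26.4 kcal/mol in electronic energy to the saddle point. The start is one located arrangement of the partners, in one conformer, which need not be the lowest. For the barrier in electronic energy the guess came to 26.0 kcal/mol, 0.4 kcal/mol too low. The same step carries a free energy barrier of 25.2 kcal/mol at 298 K and one atmosphere (low modes after Grimme). Thermal terms stem from the potential without the correction. The step ends 23.6 kcal/mol above its start in electronic energy. For end minus start in electronic energy the forecast stood at 13.0 kcal/mol, 10.6 kcal/mol too low. In free energy at 298 K the end lies at 21.8 kcal/mol against the start. The end is held in its well by 2.8 kcal/mol in electronic energy for the reverse step. One barrier of the step, forward or back, lies near the error of the method.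

How far does C4-I1 stretch? C4-I1 passes from 2.09 Å through 2.53 Å at the saddle point to 2.99 Å. On C4-I1 at the transition state the forecaster gave 2.42 Å, which is 0.11 Å too short. What of the new bonds to the metal? Cu3-C4 is 2.03 Å at the transition state and 1.93 Å in the product form. For Cu3-C4 at the transition state the guess, 2.03 Å, equals what was computed. Cu3-I1 is 2.50 Å both at the saddle point and in the product form. At the saddle point the angle C4-Cu3-I1 is 67°, in the product form 84°. At the transition state the angle N2-Cu3-C4 is 96°, in the product form 88°. Cu3-N2 is 1.98 Å in the transition state and 1.90 Å in the product form. At the end of this step one nitrogen of the chelating ligand is held only loosely by copper.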